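The reaction as drawn is `Fc1ccc([C:6](=[O:4])[SiH3:7])cc1>>Fc1ccc([C:6][O:4][SiH3:7])cc1`. In the left-hand molecule, `[O:4]=[C:6]([SiH3:7])c1ccc(F)cc1`, C6 is a carbonyl carbon bearing three partners: O4 through a double bond, Si7 through a single bond, and a benzene ring through a single bond. The ring carries a fluorine at the para position, counted from the ring carbon joined to C6. Si7 bears three hydrogens, and C6 is the sole carbon on it. O4 is bonded to C6 alone, and no hydrogen sits on C6 or O4. The step drawn here, read from left to right, is a 1,2-shift of silicon from carbon to oxygen in an acylsilane.

The reacting atoms are C6, O4 and Si7, a chain of three in which C6 stands between its two neighbours as the silicon and the oxygen are drawn on the left. Si7-O4 forms. Si7-C6 breaks. C6-O4 drops to a single bond. The fluorinated ring is a bystander as drawn: it stays on C6, and none of its bonds stands among those that change. Si7 keeps its three hydrogens.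

The right-hand molecule is `Fc1ccc([C:6][O:4][SiH3:7])cc1`. What is new in it is the bond between silicon and oxygen: O4 now bears C6 and Si7, Si7 now bears O4 and its hydrogens, and C6 now bears the ring and O4, with two bonds as drawn, which makes it a carbene carbon. Neither side carries a formal charge, and the two structures hold the same atoms, so the step is an isomerisation.

Electronic energies in the gas phase, barriers from the reactant at its lowest located minimum; both levels on geometries from B3LYP-D3(BJ)/def2-SVP. This step's barrier reads 34.6 kcal/mol at B3LYP-D3(BJ)/def2-SVP and 31.1 kcal/mol at B3LYP-D3(BJ)/def2-TZVP, a move by -3.5 kcal/mol. Of its class 81 steps are computed alike: for them that move has a median of -3.6 kcal/mol, and eight of ten lie between -4.1 kcal/mol and -3.2 kcal/mol: this step lies inside that span. What to allow for on a next step of this class computed alike: 0.5 kcal/mol around the barrier at B3LYP-D3(BJ)/def2-SVP with the class's median added, as in eight of ten or more of these steps. For this step too the sum came within the allowance: 31.0 kcal/mol, 0.1 kcal/mol from its barrier at B3LYP-D3(BJ)/def2-TZVP; taken as it is, the barrier at B3LYP-D3(BJ)/def2-SVP misses that at B3LYP-D3(BJ)/def2-TZVP by 3.5 kcal/mol; this step is itself among the 81 steps counted.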